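In the carboxylic acid `C[CH2:6][CH:5](C)[C:9](=O)O`, the carboxyl carbon C9 is bonded to C5, which also bears a methyl group and one hydrogen; the neighbouring C6 is a methylene carbon bearing a methyl group and two hydrogens, one of them H6. The reaction as drawn is `C[CH2:6][CH:5](C)[C:9](=O)O>>C/[CH:6]=[CH:5]/C.O=[CH:9]O`. The class of this step gathers steps that start from one molecule, drawn from two public data sets and recomputed at one level, in each of which, as here, a carbon-hydrogen bond forms, a carbon-carbon bond breaks, a carbon-hydrogen bond breaks and a carbon-carbon single bond becomes a double bond. For the class it counts which bonds change and which of them share an atom, nothing else in the molecule; no member has more than 10 non-hydrogen atoms. The acid has a chain of four carbons, running from the methyl group on C6 through C6 and C5 to the methyl group on C5, with the carboxyl group as a branch at C5. C9 bears a carbonyl oxygen and a hydroxyl group and, as drawn, no hydrogen. C6 and C9 are both bonded to C5 and not to each other. H6 is bonded to C6 in the acid and to C9 in the product: C6-H6 breaks and C9-H6 forms. C5-C9 breaks in the same step, and C5-C6 rises to a double bond. At the saddle point the reacting atoms C5, C6, H6 and C9 form a ring of four atoms. In the alkene `C/[CH:6]=[CH:5]/C`, drawn trans, C5 and C6 each bear one methyl group and one hydrogen. In formic acid `O=[CH:9]O`, C9 bears the former H6 beside its carbonyl oxygen and hydroxyl group. B3LYP-D3(BJ)/def2-SVP, gas phase, for energies, geometries and harmonic frequencies alike; in this class one molecule passes through the saddle point, and both barriers count from the minimum at the reactant end of the path. The zero-point energy is the vibrational energy left at absolute zero; the saddle point's share less the starting point's is added to the electronic barrier. This step has an electronic barrier of 99.5 kcal/mol; with zero-point energy it stands at 95.2 kcal/mol: a correction of -4.3 kcal/mol. Over 270 counted steps of the class: a median correction of -3.7 kcal/mol, -5.7 kcal/mol to -2.9 kcal/mol for four in five; this step's correction lies inside that range. Taking 3.7 kcal/mol off the electronic barrier of each of these steps gave the one with zero-point energy to within 2.0 kcal/mol in at least four cases in five: the margin to keep. What the median correction gives here, 95.8 kcal/mol, misses the computed 95.2 kcal/mol by 0.6 kcal/mol: inside the margin.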